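Look with me at the two molecules as they are drawn. The diene `Cl[C:5]1=[CH:9]C[CH:4]=[CH:1]1` is a five-membered carbon ring with two double bonds and one methylene group. The chlorine sits on C5, which is bonded to C9 and to C1. C4 and C9 each carry one hydrogen and each adjoin the methylene group. The other partner, `C[CH:3]=[O:7]`, has a methyl group on C3 and a double bond from C3 to O7.

What has to happen to reach `C[C@H:3]1[C@@H:4]2C[C@@H:9]([C:5](Cl)=[CH:1]2)[O:7]1`? C4-C3 forms and C9-O7 forms. C4-C1 drops to a single bond, C5-C9 drops to a single bond and C3-O7 drops to a single bond, while C1-C5 rises to a double bond. At the transition state the reacting atoms form a ring of six atoms, and its shape is endo.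

Now you ask how high the barrier is. Which number do you mean, counted from where, and at which level? You need a convention before any energy: energies are given in electronic energy at ωB97M-V/def2-TZVP//B3LYP-D3(BJ)/def2-SVP in the gas phase, unless something else is named, and a barrier is counted from the separated molecules.

On that convention the calculation gives a 22.7 kcal/mol barrier in electronic energy above the separated molecules at ωB97M-V/def2-TZVP//B3LYP-D3(BJ)/def2-SVP in the gas phase.

And where else can you start the count? The two partners form a complex on the way to the saddle point, and from this zero the same saddle point stands as a 27.9 kcal/mol barrier in electronic energy above the complex of the two partners at ωB97M-V/def2-TZVP//B3LYP-D3(BJ)/def2-SVP in the gas phase.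

How far apart are the two zeros at the level of the geometry itself? There, counted from the complex of the two partners the barrier in electronic energy at B3LYP-D3(BJ)/def2-SVP in the gas phase is 7.4 kcal/mol higher than counted from the separated molecules. The depth of the complex is no sharp number here: in a double-zeta basis close partners borrow each other's basis functions, and that lowers both the complex and the transition state by a few kcal/mol against the separated molecules.

Next, keep the structures fixed and change only the level. What does each one give? Computed side by side, on the geometries optimised at B3LYP-D3(BJ)/def2-SVP, the saddle point's and those of the minima on both sides, the barrier in electronic energy above the separated molecules in the gas phase comes to 19.1 kcal/mol at B3LYP-D3(BJ)/def2-SVP, 19.5 kcal/mol at M06-2X/6-31G(d), 16.1 kcal/mol at PBE0-D3(BJ)/def2-SVP and 22.7 kcal/mol at ωB97M-V/def2-TZVP.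

Take the shifts against the geometry's own level one at a time. In the one case, going from B3LYP-D3(BJ)/def2-SVP to M06-2X/6-31G(d)//B3LYP-D3(BJ)/def2-SVP, in electronic energy in the gas phase, moves the barrier, counted from the separated molecules, by 0.4 kcal/mol, which counts as about the same. In the other case, going from B3LYP-D3(BJ)/def2-SVP to PBE0-D3(BJ)/def2-SVP//B3LYP-D3(BJ)/def2-SVP, in electronic energy in the gas phase, lowers the barrier, counted from the separated molecules, by 3.0 kcal/mol.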